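The forecaster saw the drawn structures, the list of bonds that change, the level and the medium, and no number of the calculation. The reactant `C[C:4]1([CH:6](O)[OH:1])[CH:9]2C[C:5]21C` is a bicyclic cage of two fused three-membered rings. C5 and C9 are the two ring-fusion carbons, and C4 and C5 each bear a methyl group. C4 is one of the two outer carbons of the cage. C4 also carries C6, a carbon with two hydroxyl groups, one of which is O1 with its hydrogen H1. The products are the four-membered ring alkene `C[C:4]1=[C:5](C)C[CH2:9]1` and the acid `O[CH:6]=[O:1]`. To get there, C9-H1 forms, while O1-H1, C4-C6 and C5-C9 break. C6-O1 rises to a double bond, and C4-C5 rises to a double bond as well. The reacting atoms form a ring of six atoms at the saddle point.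

The forecaster reasoned that opening the cage would release a great deal of energy and that part of this drive would already be felt at the saddle point. It thought that a fragmentation through such a cyclic array should have a moderate intrinsic cost and that a hydrogen passing from oxygen to carbon should move softly. The second hydroxyl group on C6 was expected to help the emerging carbonyl, and the methyl groups were expected to help the emerging alkene. Against this, the forecaster argued that C5-C9 should demand a real price for its cleavage. The forecaster concluded that the transition state should be central, with the hydrogen expected roughly midway between O1 and C9. It pictured C5-C9 as clearly stretched but not yet gone, and it expected cleavage and hydrogen transfer to advance side by side.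

The geometry comes first. The optimised reactant has O1-H1 measuring 0.97 Å at the reactant end of the path, and the saddle point shows O1-H1 measuring 1.56 Å at the transition state. On this distance, the forecast of 1.25 Å for O1-H1 is 0.31 Å shorter than the calculated value. The receiving end of the transfer is C9-H1 measuring 1.19 Å. The cage bond starts as C5-C9 measuring 1.50 Å at the reactant end of the path and appears at the saddle point as C5-C9 measuring 1.83 Å at the transition state. The forecast of 2.00 Å for C5-C9 is 0.17 Å longer than the calculated value. The exocyclic bond is C4-C6 measuring 1.69 Å.

How far each bond has come is read from bond orders; bond orders are Wiberg bond orders in the IAO basis and charges are IAO charges, at B3LYP-D3(BJ)/def2-SVP. For the hydrogen, O1-H1 has covered 75% of the way to its product bond order at the transition state, and C9-H1 has covered 73% of the way to its product bond order. In the carbon skeleton, C5-C9 has covered 59% of the way to its product bond order, whereas C4-C6 has covered 22% of the way to its product bond order. As for the sequence, along the path C4-C6 lags behind C5-C9. Over the whole set, on average the four forming and breaking bonds stand at 57% of their change in bond order at the transition state. Regarding the position of the saddle point, the blind forecast that the transition state would be central holds: this is a central transition state.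

The energies remain, and their convention is this: what follows is electronic energy at ωB97M-V/def2-TZVP on geometries from B3LYP-D3(BJ)/def2-SVP in the gas phase wherever nothing else is named, with each barrier counted from the minimum at the reactant end of the path. The fragmentation comes with a reaction energy of -22.6 kcal/mol in electronic energy between the minima at the two ends of the path at ωB97M-V/def2-TZVP//B3LYP-D3(BJ)/def2-SVP in the gas phase. The climb to the saddle point is a barrier of 35.2 kcal/mol in electronic energy above the minimum at the reactant end of the path at ωB97M-V/def2-TZVP//B3LYP-D3(BJ)/def2-SVP in the gas phase. Set against this number, the blind forecast of 28.0 kcal/mol for the barrier in electronic energy above the minimum at the reactant end of the path at ωB97M-V/def2-TZVP//B3LYP-D3(BJ)/def2-SVP in the gas phase lies 7.2 kcal/mol under the calculated value.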